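Two structures on the page: `Clc1cccc([N:8]=[N+:2]=[N-:7])c1.C[Se][CH:3]=[CH2:9]>>C[Se][C@H:3]1[N:8](c2cccc(Cl)c2)[N:2]=[N:7][CH2:9]1`. The forecaster thought at once of the selenium on C3. It reasoned that the lone pair on selenium would feed electron density into the alkene. That would make C9 the nucleophilic end. C3 would then carry the positive character.

As drawn, from left to right, this step is a 1,3-dipolar cycloaddition of an azide to an alkene. Partner A is `[N-:7]=[N+:2]=[N:8]c1cccc(Cl)c1`, which bears N2, N7 and N8, and partner B is `[CH2:9]=[CH:3][Se]C`, which bears C3 and C9.

I read the drawing before going on. The aryl ring stands on N8. N7 is the terminal nitrogen of the chain. The methylseleno group stands on C3, and C9 is the bare methylene end. Which bonds must form? N8-C3 and N7-C9. That makes two new bonds. The product ring has five atoms: C3, N8, N2, N7 and C9. The drawing also shows C3-C9 dropping to a single bond, and N8-N2 dropping to a single bond. That is all I can read off the paper.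

Back to the forecaster. It expected N7-C9 to be the more advanced bond, because C9 would be the nucleophilic end and because it mistakenly took N7 to carry the largest coefficient of the filled azide orbital, which in fact lies on the substituted nitrogen, N8. N8-C3 should trail and stay longer. From that mistake about the azide, the forecaster reasoned that orbital matching would pair N8 with C9 instead, though a nucleophilic C9 really matches the electrophilic N7. It judged the drawn orientation to be the less favoured one. It expected that supposed mismatch and the lost alkene conjugation to raise the barrier above the complex. The transition state should be central, with both forming bonds still stretched beyond their final lengths.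

Now I go to the calculation, one question at a time. Is there a real saddle point? Yes: the structure comes with a single imaginary frequency of 373i cm-1.

I start with the bond at C3. The optimised structure has N8-C3 measuring 2.27 Å at the transition state. The forecast of 2.35 Å for N8-C3 proved 0.08 Å too long, which counts as a hit.

Then the bond at C9. Here the geometry shows N7-C9 measuring 2.05 Å. The forecast of 2.10 Å for N7-C9 proved 0.05 Å too long, which counts as a hit.

Where do these two bonds end up? The finished ring has N8-C3 measuring 1.45 Å at the product end of the path and N7-C9 measuring 1.47 Å.

Next I need a measure of bonding. Bond orders are Wiberg bond orders in the IAO basis and charges are IAO charges, at B3LYP-D3(BJ)/def2-SVP. The saddle point carries an N8-C3 bond order of 0.26 at the transition state and an N7-C9 bond order of 0.42. On average the two forming bonds stand at 34% of their change in bond order. The blind forecast that the transition state would be central does not hold: this is an early transition state.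

What of the bonds that were there from the start? The structure keeps a C3-C9 bond order of 1.51 at the transition state, an N8-N2 bond order of 1.37 and an N7-N2 bond order of 2.06.

I commit to the sequence next. Along the path the bonds change in one stage. Along the path N7-C9 changes before N8-C3. The step has a synchronicity of 0.77 at the transition state. The motion at the saddle point tells the same thing in its own terms: N7-C9 makes up 65% of the stretching of the two forming bonds in the imaginary mode.

What happens to the charge? Partner B has given up 0.14 e of charge at the transition state. On the other side, partner A has taken up 0.14 e of charge at the transition state.

That leaves the energy. Here the level is ωB97M-V/def2-TZVP//B3LYP-D3(BJ)/def2-SVP in the gas phase, energies are told in electronic energy and a barrier is measured from the complex of the two partners, save where something else is named. I begin with the price of the shape. The azide needs 23.6 kcal/mol of electronic energy to distort partner A into its transition-state shape at B3LYP-D3(BJ)/def2-SVP in the gas phase. The alkene needs 7.2 kcal/mol of electronic energy to distort partner B into its transition-state shape at B3LYP-D3(BJ)/def2-SVP in the gas phase. Against these stands an electronic interaction energy of -18.4 kcal/mol between the two distorted partners at the transition state at B3LYP-D3(BJ)/def2-SVP in the gas phase.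

How does the step end? It closes with a reaction energy of -26.6 kcal/mol in electronic energy between the minima at the two ends of the path at ωB97M-V/def2-TZVP//B3LYP-D3(BJ)/def2-SVP in the gas phase.

How high is the climb? Counted from the separated molecules, the calculation has a 12.5 kcal/mol barrier in electronic energy above the separated molecules at B3LYP-D3(BJ)/def2-SVP in the gas phase. Counted from the complex, the step has a 25.0 kcal/mol barrier in electronic energy above the complex of the two partners at ωB97M-V/def2-TZVP//B3LYP-D3(BJ)/def2-SVP in the gas phase. The blind forecast of 20.0 kcal/mol for the barrier in electronic energy above the complex of the two partners at ωB97M-V/def2-TZVP//B3LYP-D3(BJ)/def2-SVP in the gas phase proved 5.0 kcal/mol too low.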